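The bonds to be made and broken, as drawn in `C/[C:8]([C:4](=[OH+])[CH:7]=[CH2:5])=[CH:3]\c1ccccc1>>C[C:8]1=[C:4](O)[CH+:7][CH2:5][C@@H:3]1c1ccccc1`, lie along a chain of five carbons, C5, C7, C4, C8 and C3: one bond is made, C5-C3, and no bond is broken outright. As drawn, from left to right, this step is a Nazarov cyclisation. The reactant is a cation with its formal positive charge on oxygen: C4 carries a protonated carbonyl group, a carbon-oxygen double bond whose oxygen bears one hydrogen. C4 stands between two carbon-carbon double bonds. On one side lies a vinyl group, with C7 bearing one hydrogen and C5 a terminal methylene end with two hydrogens. On the other side lies a trisubstituted alkene: C8 bears a methyl group and is joined to C4, while C3 bears a phenyl group and one hydrogen. The chain ends, C5 and C3, share no bond in the reactant. C5-C3 forms. C5-C7 drops to a single bond. C8-C3 drops to a single bond. The drawn product holds a new five-membered carbocycle. In this ring C5 is a methylene group between C7 and C3, and C3, with its phenyl group and one hydrogen, is a stereocentre of the configuration drawn. C4 now bears a neutral hydroxyl group and is joined by a ring double bond to C8, which keeps its methyl group. The formal positive charge stands on C7, which keeps its one hydrogen. Counted from the reactant at its lowest located minimum: electronic energies, gas phase, geometries from B3LYP-D3(BJ)/def2-SVP throughout. The barrier of this step: 17.0 kcal/mol at B3LYP-D3(BJ)/def2-SVP; 13.3 kcal/mol at ωB97M-V/def2-TZVP; the move, -3.7 kcal/mol. The 73 steps of its class computed alike show -1.3 kcal/mol in the median for that change, eight of ten between -3.7 kcal/mol and +0.2 kcal/mol: this step lies at the lower edge of that span. The barrier at B3LYP-D3(BJ)/def2-SVP with the class's median added came within 2.4 kcal/mol of the barrier at ωB97M-V/def2-TZVP in eight of ten or more of these steps: allow for as much on a next step of the class. On this step itself 17.0 kcal/mol with the median added gives 15.7 kcal/mol, 2.4 kcal/mol from the 13.3 kcal/mol at ωB97M-V/def2-TZVP: within that allowance; taken as it is, the barrier at B3LYP-D3(BJ)/def2-SVP misses that at ωB97M-V/def2-TZVP by 3.7 kcal/mol; this step is itself among the 73 steps counted.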